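Start with the ring of five atoms in which the bonds change, and read it off the drawn step: `[N-:5]=[N+:6]=[O:3].c1cncc([C:7]#[CH:2])c1>>c1cncc(-[c:7]2[n:5][n:6][o:3][cH:2]2)c1`. The step drawn here, read from left to right, is a 1,3-dipolar cycloaddition of nitrous oxide to an alkyne.

What do you have on the left? One molecule is nitrous oxide, `[N-:5]=[N+:6]=[O:3]`, a chain of three atoms: O3 at one end, N6 in the middle with the formal plus charge, N5 at the other end with the formal minus charge. The other is `[CH:2]#[C:7]c1cccnc1`, a pyridine ring with a terminal alkyne on the carbon two atoms along from the ring nitrogen. Its triple bond joins C7, which bears the pyridine ring, to C2, which bears a hydrogen. And on the right? You have one molecule, `c1cncc(-[c:7]2[cH:2][o:3][n:6][n:5]2)c1`: a pyridine ring joined to an oxadiazole ring made of C7, N5, N6, O3 and C2. Which bonds are new? Two bonds form: O3-C2 joins the oxygen end of the chain to the hydrogen-bearing carbon, and N5-C7 joins the nitrogen end to the carbon that bears the pyridine ring. Which are gone? The drawing breaks none. C2-C7, triple on the left, is a ring bond on the right, and O3-N6 and N6-N5, each double on the left, are ring bonds there as well. The formal charges on N5 and N6 are absent from the product.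

A reaction energy here is the product side's energy less the reactant side's, taken between the separate, relaxed molecules of the two sides; in this class two molecules become one; the level is B3LYP-D3(BJ)/def2-SVP in the gas phase, for geometries and harmonic frequencies too; free energies are for ideal gases at 298.15 K, each species at 1 atm; the entropy term of a correction is minus that temperature times the change of entropy, so a loss of entropy gives it a plus sign. For this step the calculation gives a reaction energy of -44.4 kcal/mol in electronic energy and of -29.7 kcal/mol in free energy: its correction is +14.7 kcal/mol. The entropy term alone comes to +12.4 kcal/mol: the product is one molecule where two moved and turned freely, and that motion is now vibration; zero-point energy and thermal enthalpy make up the other +2.3 kcal/mol of the correction. Whatever the class, over 30,148 computed steps in which two molecules become one, the largest with 28 non-hydrogen atoms, the corrections have +18.1 kcal/mol as their median, and four in five of them lie from +16.0 kcal/mol to +19.8 kcal/mol; without a class to go by, the rule by the count of molecules gives the estimate: the electronic reaction energy plus 18.1 kcal/mol, with a margin of 2.1 kcal/mol. That margin comes from the classes counted, most of them cycloadditions, and does not hold for every class: many steps that join two molecules add only about 15 kcal/mol. Taken by itself, this class has 119 counted steps with a median correction of +15.0 kcal/mol, and +14.5 kcal/mol to +16.3 kcal/mol holds four in five; the step told here stands inside that range. Knowing the class sharpens the estimate: add 15.0 kcal/mol to the electronic reaction energy of a further step to reach the one in free energy, margin 1.3 kcal/mol, and at least four in five of the counted corrections lie that near the median; a margin here is on the correction alone, not on the reaction energy's own accuracy. For this step the estimate by the count of molecules is -26.3 kcal/mol, the computed value -29.7 kcal/mol: 3.4 kcal/mol away, outside the count's margin of 2.1 kcal/mol. With the class known, -44.4 kcal/mol plus 15.0 kcal/mol comes to -29.4 kcal/mol, which leaves 0.3 kcal/mol to the computed -29.7 kcal/mol, inside the class's margin of 1.3 kcal/mol; on this step the class's rule is the closer of the two.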